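`Clc1ccc([C:2]#[N+:7][S-:3])cc1.CO[C:5]#[CH:8]`

Which bonds have to be made, and which broken, among C2, N7, S3, C5 and C8 in `Clc1ccc([C:2]#[N+:7][S-:3])cc1.CO[C:5]#[CH:8]>>CO[c:5]1[s:3][n:7][c:2](-c2ccc(Cl)cc2)[cH:8]1`?

The step drawn here, read from left to right, is a 1,3-dipolar cycloaddition of a nitrile sulfide to an alkyne.

Which atoms become newly bonded? The product side has two new bonds, C2-C8 and S3-C5. No bond breaks in the drawing: every atom pair bonded on the left is still bonded on the right.

What are the two molecules on the left? One is `[S-:3][N+:7]#[C:2]c1ccc(Cl)cc1`, a nitrile sulfide with a triple bond C2-N7, a formal plus charge on N7 and a formal minus charge on S3. The other is `[CH:8]#[C:5]OC`, methoxyacetylene, with a triple bond C8-C5 at the end of the chain.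

What stands on the right? There is one molecule, `CO[c:5]1[cH:8][c:2](-c2ccc(Cl)cc2)[n:7][s:3]1`, an isothiazole without formal charges. Its new five-membered ring holds one sulfur, one nitrogen and three carbons. In one way of writing that ring, C2-N7 and C8-C5 are double bonds.

What sits at the reacting atoms? C2 carries the para-chlorophenyl group, C5 carries the methoxy group, and C8 carries a hydrogen. The drawn pairing puts S3 on the methoxy-bearing carbon C5, and it puts the hydrogen-bearing carbon C8 on the aryl-bearing carbon C2.

Both reaction energies are differences between the separate, relaxed molecules of the two sides, product side less reactant side; in this class two molecules become one; geometries, harmonic frequencies and energies are all computed at B3LYP-D3(BJ)/def2-SVP in the gas phase; 298.15 K, every species an ideal gas at 1 atm. A correction of +17.5 kcal/mol leads from this step's reaction energy of -87.2 kcal/mol in electronic energy to -69.7 kcal/mol in free energy. The entropy term alone comes to +14.5 kcal/mol: the product is one molecule where two moved and turned freely, and that motion is now vibration; the rest of the correction, +3.0 kcal/mol, is zero-point energy and thermal enthalpy. Leaving the class aside and counting all 22,021 computed steps in which two molecules become one, none larger than 28 non-hydrogen atoms, the corrections have their median at +18.1 kcal/mol; +16.1 kcal/mol to +19.7 kcal/mol holds four in five; for a similar step of a class not counted here: add 18.1 kcal/mol to its electronic reaction energy; margin 2.0 kcal/mol. The margin is too narrow for some kinds of joining, though, whose correction is only about 15 kcal/mol. For the 396 steps counted in this class alone the correction has a median of +17.4 kcal/mol and spans +15.9 kcal/mol to +19.4 kcal/mol in four cases of five; this step lies inside that range. With the class known, add 17.4 kcal/mol to a further step's electronic reaction energy to get the one in free energy, with a margin of 2.0 kcal/mol (how far that range reaches from its median); what the margin covers is the correction's spread, not the error of a reaction energy. Worked on this step, the rule by the count of molecules gives -69.1 kcal/mol; computed: -69.7 kcal/mol; 0.6 kcal/mol apart, inside the count's margin of 2.0 kcal/mol. With the class known, -87.2 kcal/mol plus 17.4 kcal/mol comes to -69.8 kcal/mol, which leaves 0.1 kcal/mol to the computed -69.7 kcal/mol, inside the class's margin of 2.0 kcal/mol; the nearer estimate is the class's.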